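`Fc1cccc([C@:8]23O[C@H:1]([CH:6]=[CH:7]2)[C:5](C(F)(F)F)=[C:2]3C(F)(F)F)c1>>Fc1cccc(-[c:8]2o[cH:1][cH:6][cH:7]2)c1.FC(F)(F)[C:5]#[C:2]C(F)(F)F`

`CC[C@@:8]12O[C@@H:1]([CH:6]=[CH:7]1)[C:5](C(F)(F)F)=[C:2]2C(F)(F)F>>CC[c:8]1o[cH:1][cH:6][cH:7]1.FC(F)(F)[C:5]#[C:2]C(F)(F)F`

Read from left to right, both reactions drawn here are of one class: each is a retro-Diels-Alder loss of an alkyne from a 7-oxanorbornadiene to a furan.

Both the 3-fluorophenyl member and the ethyl member have the same bicyclic core and lose the same fragment from it. The core is a six-membered carbon ring, running C8, C7, C6, C1, C5, C2, with an oxygen bridging the two ring carbons C8 and C1. The ring has two double bonds, C7-C6 and C5-C2, on opposite sides. C6 and C7 each carry a hydrogen, and C5 and C2 each carry a trifluoromethyl group.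

Two bonds break, C8-C2 and C1-C5, and these are the two that tie the C5-C2 unit to the rest of the molecule. The oxygen bridge stays in place, and no bond forms between atoms that were apart. The remaining change is a reshuffle of bonds already there: C8-C7 and C6-C1 rise to double bonds, C7-C6 drops to a single bond, and C5-C2 rises to a triple bond.

The one group that differs sits on C8: a 3-fluorophenyl ring in one member, an ethyl chain in the other. C8 is one end of the breaking bond C8-C2, and the group is attached directly to that atom. The opposite bridgehead, C1, carries a hydrogen in both members.

Each reaction gives two molecules. One is a furan, the five-membered ring of the oxygen with C8, C7, C6 and C1, still bearing the varied group on C8. The other is the alkyne made of C5 and C2, the same molecule from both members.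

The geometries come from the gas phase for both media; at 1.0 kcal/mol or less a gap counts as too close to call; for either member a barrier is the height above the reactant at its lowest located minimum; the kind of energy and the level stay the same throughout: electronic energy, at B3LYP-D3(BJ)/def2-SVP.

In the gas phase the calculation gives 28.6 kcal/mol for the 3-fluorophenyl member and 32.1 kcal/mol for the ethyl member; between the two lies a gap of 3.5 kcal/mol, the 3-fluorophenyl member being the lower.

In a conductor-like polarizable continuum model of toluene one finds a barrier of 28.6 kcal/mol for the 3-fluorophenyl member and of 32.2 kcal/mol for the ethyl member, a gap of 3.6 kcal/mol with the 3-fluorophenyl member as the lower.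

The 3-fluorophenyl member's barrier moves by 0.0 kcal/mol from the gas phase to the conductor-like model of toluene, the ethyl member's by +0.1 kcal/mol; with its sign, as the ethyl member's barrier less the 3-fluorophenyl member's, the gap reads +3.5 kcal/mol and then +3.6 kcal/mol: a move of 0.1 kcal/mol.

Across 202 counted pairs of 157 reactions in this class, a gap moves by 0.1 kcal/mol in the median where a barrier moves by 0.1 kcal/mol (sizes alone), and by 0.2 kcal/mol or less in eight pairs of ten; 95 of the pairs have a gap that is called in the gas phase: in the conductor-like model of toluene the order is kept in 93 of these, turned round in none and too close to call in 2; this pair is among those counted.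

Turning to a further pair of the class, the gap in the gas phase stands for the gap in the conductor-like model of toluene, give or take 0.2 kcal/mol in eight cases of ten; a barrier by itself moves by 0.1 kcal/mol in the median, no further than a gap (0.1 kcal/mol); what is counted is how the change of medium carries through a pair, not the error of the continuum model.

The gap of this pair moves by 0.1 kcal/mol, which lies within the 0.2 kcal/mol of eight in ten; the order of the two holds, with the 3-fluorophenyl member the lower in the gas phase as in the conductor-like model of toluene.

How often such an estimate holds was counted on some computed cases of the class; for further cases it may hold less often.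

Outside that comparison, on the same geometries, the more reliable ωB97M-V/def2-TZVP gives gas-phase barriers of 35.7 kcal/mol for the 3-fluorophenyl member and 37.6 kcal/mol for the ethyl member.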